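How high is the barrier in this reaction, `CN(C)C(=O)[C:2]1=[CH:5][C@H:11]2[CH2:4][CH2:9][C@@H:6]1[C:10](C#N)=[C:3]2C#N>>CN(C)C(=O)[c:2]1[cH:5][cH:11][c:3](C#N)[c:10](C#N)[cH:6]1.[CH2:4]=[CH2:9]`?

Start with what the drawing gives you. The reactant is a bicycle: three bridges of two carbons each join the bridgehead carbons C11 and C6, and each bridgehead carries one hydrogen. One bridge is made of C4 and C9, two methylene groups with no substituent. Another runs through C5 and C2, which are joined by a double bond: C5 bears a hydrogen, C2 bears the dimethylamide group, and C2 is bonded to C6. The remaining bridge runs through C3 and C10, also joined by a double bond, and each of these two carbons bears a cyano group; C3 is bonded to C11 and C10 to C6. C6 therefore stands between the carbon with the dimethylamide group and a carbon with a cyano group, while C11 stands between C5 and the other carbon with a cyano group.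

Now the other side of the arrow. It shows a six-membered carbon ring with alternating double bonds, carrying the dimethylamide group and two neighbouring cyano groups, and beside it ethylene, made of C4 and C9. Set the two sides against each other and the changes can be named. C11-C4 breaks and C6-C9 breaks, in the same step, and C9-C4 rises to a double bond. The six carbons C2, C5, C11, C3, C10 and C6 already form a six-membered ring in the bicycle, and that ring stays whole and becomes the ring of the product. Its bonds C11-C5, C11-C3, C2-C6 and C6-C10 are drawn single in the reactant and gain double-bond character. The dimethylamide and cyano groups keep all their own bonds.

The height of the barrier to breaking C11-C4 and C6-C9 has to come from a calculation. Each number in a solvent rests on single points at the gas-phase geometries, in electronic energy at B3LYP-D3(BJ)/def2-SVP, and is set against the gas phase; the barrier is counted from the minimum at the reactant end of the path; up to 0.5 kcal/mol counts as about the same. For the loss of ethylene from the bicycle, the calculation finds a barrier of 29.7 kcal/mol in the gas phase. With the conductor-like model, acetonitrile lowers the barrier by 0.5 kcal/mol; toluene lowers it by 0.3 kcal/mol: both count as about the same as in the gas phase. With SMD, acetonitrile raises the barrier by 0.1 kcal/mol; toluene raises it by 0.6 kcal/mol: the first counts as about the same as in the gas phase. The two continuum models part most for toluene: SMD gives a barrier 0.9 kcal/mol higher than the conductor-like model. The charges are IAO charges. The labelled atoms are the six ring carbons C2, C5, C11, C3, C10 and C6 and the two bridge carbons C4 and C9: at them C11-C4 and C6-C9 break, C9-C4 rises to a double bond, C11-C5, C11-C3, C2-C6 and C6-C10 gain double-bond character, and C5-C2 and C10-C3, drawn double in the reactant, end as ring bonds of the product. Signs aside, the labelled atoms bear about as much charge at the transition state as at the reactant end of the path. Of every 100 steps computed alike whose labelled atoms bear about as much charge, signs aside, at the transition state, acetonitrile in the conductor-like model lowers the barrier in 46, leaves it about the same in 36 and raises it in 18: this step is one of the 36 with about the same barrier; in SMD acetonitrile leaves this step's barrier about the same.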